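The groups at the reacting atoms can be read straight off the labelled structures: `COC(=O)[C:2]1=[CH:5][C@H:6]2[C@H](C)[C@H](Cl)[C@@H:3]1[O:1][C:9]2=O>>COC(=O)[C:2]1=[CH:3][C@@H](Cl)[C@@H](C)[CH:6]=[CH:5]1.O=[C:9]=[O:1]`. The reactant, `COC(=O)[C:2]1=[CH:5][C@@H:6]2[C:9](=O)[O:1][C@H:3]1[C@@H](Cl)[C@H]2C`, has two bridgehead carbons, C3 and C6, each carrying one hydrogen. C3 bears the ring oxygen O1. One ring neighbour of C3 is C2, which carries the methyl ester group, and the other is a carbon bearing a chlorine atom. C6 is bonded to the carbonyl carbon C9. The ring neighbours of C6 are C5, which carries one hydrogen, and a carbon bearing a methyl group. C2 and C5 are joined by the one carbon-carbon double bond of the reactant, and the ester group stands directly on that double bond. Three two-atom bridges link C3 to C6: C2 with C5, the chlorine-bearing carbon with the methyl-bearing carbon, and O1 with C9. C9 also carries a carbonyl oxygen outside the rings.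

The step drawn here, read from left to right, is a retro-Diels-Alder loss of carbon dioxide from the bicyclic adduct of a 2-pyrone and an alkene.

Two bonds break in the step as drawn: C6-C9 and C3-O1. No new bond forms between atoms that were unconnected in the reactant. The bridge of O1 and C9 leaves with the carbonyl oxygen as carbon dioxide, `O=[C:9]=[O:1]`, and O1-C9 rises to a double bond. The six-membered carbocycle of the reactant stays intact and becomes `COC(=O)[C:2]1=[CH:3][C@@H](Cl)[C@@H](C)[CH:6]=[CH:5]1`. In this ring C2-C3 rises to a double bond, C6-C5 rises to a double bond, and C5-C2 drops to a single bond. The ester group now stands on C2, an inner carbon of the diene unit that runs C3, C2, C5, C6. The chlorine-bearing carbon is bonded to C3 and the methyl-bearing carbon to C6. Each of these two carbons keeps its hydrogen and its substituent as drawn, and the bonds to the chlorine atom and the methyl group are untouched by the step.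

Counted from the minimum at the reactant end of the path, the energies are electronic, at B3LYP-D3(BJ)/def2-SVP in the gas phase; how far a bond has come is measured by the share made of its change in Wiberg bond order from end to end of the path. 33.3 kcal/mol is the barrier, -12.8 kcal/mol the reaction energy. The saddle point has C6-C9 at 1.85 Å (bond order 0.53) and C3-O1 at 2.11 Å (bond order 0.30). At the saddle point the two breaking bonds have come 56% of their way on the mean; its class, 246 steps computed alike, has a median of 54%, with eight of ten from 53% to 55%: this step lies at the upper edge of that span, within a point of its end. Of these steps the half with a reaction energy of -9.5 kcal/mol or under has its saddle points at a median of 54%, the other half at 54%: within a point of each other: in this class the two halves do not part; this step is of the more downhill half. Its class beside two others computed alike, in the order of their median reaction energies; each gives that median and the median of how far the bonds have come at the saddle points: a hydride shift from boron to carbon in the Lewis adduct of a borane and a carbonyl compound, 238 steps: -37.7 kcal/mol, 9%; this step's class, 246 steps: -9.5 kcal/mol, 54%; a loss of dihydrogen from a cyclohexa-1,4-diene to an arene, 113 steps: -2.4 kcal/mol, 48%. In 0 of every 100 steps of this step's class the bond that stands in C6-C9's place is further along at the saddle point than the one in C3-O1's, in 100 the other way round; in 0 the two are level or no call can be made; in this step C3-O1 is the further along. Within one point of the median of this step's class: there lie eight of ten or more of its steps, and so much a next step of the class has to allow for.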